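A: The bonds that change in `C[C:3](N)([NH2:7])[CH:6](C)[CH3:4]` can be named at once. C4-H4 breaks, N7-H7 breaks and C3-C6 breaks, while H7-H4 forms.

B: One bond forms against three that break. What is left of the molecule?

A: Three fragments. C3 keeps its methyl group and its other amino group, and C3-N7 rises to a double bond, which gives `[H]/N=C(/C)N`. C6 keeps its methyl group, and C6-C4 rises to a double bond, which gives `C=CC`. The two hydrogen atoms leave as `[H][H]`.

B: Follow the atoms round for me: H4, C4, C6, C3, N7, H7, and back to H4.

A: Yes. At the saddle point the reacting atoms form a ring of six atoms, and every bond that changes lies along it.

B: Where were the structures found?

A: The saddle point and the minima on both sides were optimised at B3LYP-D3(BJ)/def2-SVP in the gas phase. The other levels are single points on those structures.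

B: Then my questions are plain. How high is the barrier at the level that found the structures? What do the other levels give for the same saddle point? And by how much does each differ from the first?

A: A convention before any energy: unless something else is named, an energy here is an electronic energy at B3LYP-D3(BJ)/def2-SVP in the gas phase, and a barrier is counted from the minimum at the reactant end of the path.

B: Good. Now the barriers, the geometry's own level to begin with.

A: For this fragmentation, keeping the structures of the saddle point and of the minima on both sides as B3LYP-D3(BJ)/def2-SVP gave them, the barrier in electronic energy above the minimum at the reactant end of the path in the gas phase is 74.8 kcal/mol at B3LYP-D3(BJ)/def2-SVP, 74.9 kcal/mol at B3LYP/def2-SVP and 89.0 kcal/mol at ωB97M-V/def2-TZVP.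

B: And the energies of reaction, in the same order of levels?

A: From the geometry's own level comes a reaction energy in electronic energy between the minima at the two ends of the path at B3LYP-D3(BJ)/def2-SVP in the gas phase that comes to 34.6 kcal/mol. The second level in the row has a reaction energy in electronic energy between the minima at the two ends of the path at B3LYP/def2-SVP//B3LYP-D3(BJ)/def2-SVP in the gas phase that comes to 31.1 kcal/mol. The third yields a reaction energy in electronic energy between the minima at the two ends of the path at ωB97M-V/def2-TZVP//B3LYP-D3(BJ)/def2-SVP in the gas phase that comes to 38.3 kcal/mol.

B: That leaves the shifts of the barrier against the starting level. Take them one at a time.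

A: For the second level, in electronic energy in the gas phase, the change from B3LYP-D3(BJ)/def2-SVP to B3LYP/def2-SVP//B3LYP-D3(BJ)/def2-SVP moves the barrier, counted from the minimum at the reactant end of the path, by 0.1 kcal/mol, which counts as about the same.

B: And for the third?

A: There, in electronic energy in the gas phase, the change from B3LYP-D3(BJ)/def2-SVP to ωB97M-V/def2-TZVP//B3LYP-D3(BJ)/def2-SVP raises the barrier, counted from the minimum at the reactant end of the path, by 14.2 kcal/mol.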